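Question: for the rearrangement `c1coc(/[CH:1]=[CH:8]\[CH2:2][O:3][CH:6]=[CH2:4])n1>>c1coc([C@@H:1]([CH2:4][CH:6]=[O:3])[CH:8]=[CH2:2])n1`, how high is the barrier at the level of the geometry, and what does each further level give on the same set of optimised structures?

Answer. At the saddle point the reacting atoms form a ring of six, C1, C8, C2, O3, C6 and C4, and its shape is a chair. The bonds that change are read from the drawn structures. In the reactant `c1coc(/[CH:1]=[CH:8]\[CH2:2][O:3][CH:6]=[CH2:4])n1`, C1 carries the oxazole ring and is doubly bonded to C8. C8 is joined to the methylene carbon C2, and C2 to the ether oxygen O3. O3 carries the vinyl group made of C6 and C4. In the product `c1coc([C@@H:1]([CH2:4][CH:6]=[O:3])[CH:8]=[CH2:2])n1`, C1 is bonded to C4, and O3 is the oxygen of an aldehyde. One bond forms and one breaks: C4-C1 forms, O3-C2 breaks. The four other bonds of the six change their order. C6-O3 rises to a double bond, and C2-C8 rises to a double bond. C4-C6 drops to a single bond, and C8-C1 drops to a single bond. The oxazole ring is drawn alike on both sides.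

How much energy does the passage through the chair cost, and how much does the step give back? A convention comes before any energy: barriers are counted from the reactant at its lowest located minimum; unless something else is named they are given in electronic energy, in the gas phase, at B3LYP-D3(BJ)/def2-SVP. The saddle point and the minima on both sides were optimised at that level, and every other level is a single point on those structures. For the geometry's own level the calculation finds a barrier of 29.8 kcal/mol in electronic energy above the reactant at its lowest located minimum at B3LYP-D3(BJ)/def2-SVP in the gas phase. The step comes with a -10.6 kcal/mol reaction energy in electronic energy between the separate, relaxed molecules of the two sides at B3LYP-D3(BJ)/def2-SVP in the gas phase.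

What does the other basis set with the same functional give? The single points yield a barrier of 28.1 kcal/mol in electronic energy above the reactant at its lowest located minimum at B3LYP-D3(BJ)/6-31G(d)//B3LYP-D3(BJ)/def2-SVP in the gas phase. Against the starting level, in electronic energy in the gas phase, the change from B3LYP-D3(BJ)/def2-SVP to B3LYP-D3(BJ)/6-31G(d)//B3LYP-D3(BJ)/def2-SVP lowers the barrier, counted from the reactant at its lowest located minimum, by 1.6 kcal/mol. Beside it stands a -11.3 kcal/mol reaction energy in electronic energy between the separate, relaxed molecules of the two sides at B3LYP-D3(BJ)/6-31G(d)//B3LYP-D3(BJ)/def2-SVP in the gas phase.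

Next comes the second hybrid by name, in a triple-zeta basis. Here the result is a barrier of 32.4 kcal/mol in electronic energy above the reactant at its lowest located minimum at PBE0-D3(BJ)/def2-TZVP//B3LYP-D3(BJ)/def2-SVP in the gas phase. As for the shift, in electronic energy in the gas phase, the change from B3LYP-D3(BJ)/def2-SVP to PBE0-D3(BJ)/def2-TZVP//B3LYP-D3(BJ)/def2-SVP raises the barrier, counted from the reactant at its lowest located minimum, by 2.6 kcal/mol. The two sides are separated by a -11.4 kcal/mol reaction energy in electronic energy between the separate, relaxed molecules of the two sides at PBE0-D3(BJ)/def2-TZVP//B3LYP-D3(BJ)/def2-SVP in the gas phase.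

Two range-separated levels remain. One of them has a barrier of 36.6 kcal/mol in electronic energy above the reactant at its lowest located minimum at ωB97X-D/def2-TZVP//B3LYP-D3(BJ)/def2-SVP in the gas phase, together with a -13.0 kcal/mol reaction energy in electronic energy between the separate, relaxed molecules of the two sides at ωB97X-D/def2-TZVP//B3LYP-D3(BJ)/def2-SVP in the gas phase. Set against the geometry's level, in electronic energy in the gas phase, the change from B3LYP-D3(BJ)/def2-SVP to ωB97X-D/def2-TZVP//B3LYP-D3(BJ)/def2-SVP raises the barrier, counted from the reactant at its lowest located minimum, by 6.8 kcal/mol. The other has a barrier of 36.1 kcal/mol in electronic energy above the reactant at its lowest located minimum at ωB97M-V/def2-TZVP//B3LYP-D3(BJ)/def2-SVP in the gas phase, together with a -13.5 kcal/mol reaction energy in electronic energy between the separate, relaxed molecules of the two sides at ωB97M-V/def2-TZVP//B3LYP-D3(BJ)/def2-SVP in the gas phase. For this level, in electronic energy in the gas phase, the change from B3LYP-D3(BJ)/def2-SVP to ωB97M-V/def2-TZVP//B3LYP-D3(BJ)/def2-SVP raises the barrier, counted from the reactant at its lowest located minimum, by 6.3 kcal/mol.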